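Let me read the drawing before anything else. The step as drawn is `[CH3:6][OH:4].COC[C:3](COC(C)=O)=[O:9]>>[CH2:6]=[O:4].COC[C@@H:3](COC(C)=O)[OH:9]`.

On the left, C6 is a methyl carbon with O4 on it, and O4 carries H4. H6 is one of the three hydrogens on C6. In the partner, C3 is a ketone carbon with O9 double-bonded to it. Each neighbour of C3 is a methylene: one bears a methoxy group, the other bears the oxygen of an acetate ester. No bond in those two groups changes as drawn.

Now the changes. H6 moves from carbon to carbon: H6-C6 breaks and H6-C3 forms. H4 moves from oxygen to oxygen: O4-H4 breaks and H4-O9 forms. That makes two bonds formed and two broken. C6-O4 rises to a double bond and C3-O9 drops to a single bond.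

As drawn, from left to right, this step is an uncatalysed transfer of two hydrogens from an alcohol to a carbonyl group.

Two questions are open. How high is the saddle point above the separate molecules? How far does that number differ from level to level?

I fix the ground first. The saddle point and the minima on both sides were optimised at B3LYP-D3(BJ)/def2-SVP, and every other level I take up is a single point on those geometries. Here the level is B3LYP-D3(BJ)/def2-SVP in the gas phase, energies are told in electronic energy and a barrier is measured from the separated molecules, save where something else is named.

I start at the geometry's own level. The calculation arrives at a 19.8 kcal/mol barrier above the separated molecules, in electronic energy at B3LYP-D3(BJ)/def2-SVP in the gas phase. Beside it I set a reaction energy of 2.0 kcal/mol between the separate, relaxed molecules of the two sides, in electronic energy at B3LYP-D3(BJ)/def2-SVP in the gas phase.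

Next I take the dispersion term away and keep the basis set. This level brings a 26.2 kcal/mol barrier above the separated molecules, in electronic energy at B3LYP/def2-SVP//B3LYP-D3(BJ)/def2-SVP in the gas phase. Its counterpart for the two sides is a reaction energy of 4.8 kcal/mol between the separate, relaxed molecules of the two sides, in electronic energy at B3LYP/def2-SVP//B3LYP-D3(BJ)/def2-SVP in the gas phase. At B3LYP-D3(BJ)/def2-SVP, in electronic energy, the D3(BJ) dispersion term lowers the barrier, counted from the separated molecules, by 6.4 kcal/mol.

Now I put the term back and change the basis set alone. Here I get a 26.6 kcal/mol barrier above the separated molecules, in electronic energy at B3LYP-D3(BJ)/def2-TZVP//B3LYP-D3(BJ)/def2-SVP in the gas phase. I note a reaction energy of 4.7 kcal/mol between the separate, relaxed molecules of the two sides, in electronic energy at B3LYP-D3(BJ)/def2-TZVP//B3LYP-D3(BJ)/def2-SVP in the gas phase. Set against B3LYP-D3(BJ)/def2-SVP, B3LYP-D3(BJ)/def2-TZVP//B3LYP-D3(BJ)/def2-SVP raises the barrier, counted from the separated molecules, by 6.8 kcal/mol; both barriers are in electronic energy in the gas phase.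

I stay on that basis set and change the functional. The saddle point now comes out with a 28.5 kcal/mol barrier above the separated molecules, in electronic energy at M06-2X/def2-TZVP//B3LYP-D3(BJ)/def2-SVP in the gas phase. With it goes a reaction energy of 3.2 kcal/mol between the separate, relaxed molecules of the two sides, in electronic energy at M06-2X/def2-TZVP//B3LYP-D3(BJ)/def2-SVP in the gas phase. Set against B3LYP-D3(BJ)/def2-SVP, M06-2X/def2-TZVP//B3LYP-D3(BJ)/def2-SVP raises the barrier, counted from the separated molecules, by 8.7 kcal/mol; both barriers are in electronic energy in the gas phase.

One more functional remains, on the basis set I started from. I read a 23.9 kcal/mol barrier above the separated molecules, in electronic energy at ωB97X-D/def2-SVP//B3LYP-D3(BJ)/def2-SVP in the gas phase. I pair it with a reaction energy of 2.2 kcal/mol between the separate, relaxed molecules of the two sides, in electronic energy at ωB97X-D/def2-SVP//B3LYP-D3(BJ)/def2-SVP in the gas phase. Set against B3LYP-D3(BJ)/def2-SVP, ωB97X-D/def2-SVP//B3LYP-D3(BJ)/def2-SVP raises the barrier, counted from the separated molecules, by 4.1 kcal/mol; both barriers are in electronic energy in the gas phase.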